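Notes to self, on one saddle point at three levels. Two bonds to make in `C1CC1[N+:5](=[CH2:8])[O-:9].C/[CH:7]=[CH:2]/C(F)(F)F>>C[C@@H:7]1[CH2:8][N:5](C2CC2)[O:9][C@H:2]1C(F)(F)F`: C8-C7 forms and O9-C2 forms. C8-N5 drops to a single bond. C7-C2 drops to a single bond as well.

The step drawn here, read from left to right, is a 1,3-dipolar cycloaddition of a nitrone to an alkene.

Reading the drawing: C8 is the methylene end of the nitrone, N5 carries the cyclopropyl ring and a formal plus charge, and O9 carries a formal minus charge. On the alkene, C7 bears the methyl group and C2 bears the trifluoromethyl group. The product has a five-membered ring made of N5, C8, C7, C2 and O9.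

The saddle point and the minima on both sides were optimised at B3LYP-D3(BJ)/def2-SVP, and every other level here is a single point on those geometries. At the saddle point the reacting atoms N5, C8, C7, C2 and O9 form a ring, exo with the methyl group as the reference group. So, what to pin down: how high is the barrier at the level that found this structure, what do the other two levels give for it, and how far apart are those numbers?

For the numbers below, here the level is B3LYP-D3(BJ)/def2-SVP in the gas phase, energies are told in electronic energy and a barrier is measured from the separated molecules, save where something else is named. The geometry's own level gives a barrier of 10.8 kcal/mol in electronic energy above the separated molecules at B3LYP-D3(BJ)/def2-SVP in the gas phase. Changing the basis set alone, the calculation arrives at a barrier of 16.4 kcal/mol in electronic energy above the separated molecules at B3LYP-D3(BJ)/def2-TZVP//B3LYP-D3(BJ)/def2-SVP in the gas phase. The third level, another functional on that basis set, comes out with a barrier of 17.4 kcal/mol in electronic energy above the separated molecules at M06-2X/def2-TZVP//B3LYP-D3(BJ)/def2-SVP in the gas phase.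

Now the product side of the step. The level of the geometry has a -31.8 kcal/mol reaction energy in electronic energy between the separate, relaxed molecules of the two sides at B3LYP-D3(BJ)/def2-SVP in the gas phase. Its single point with the new basis set stands at a -24.0 kcal/mol reaction energy in electronic energy between the separate, relaxed molecules of the two sides at B3LYP-D3(BJ)/def2-TZVP//B3LYP-D3(BJ)/def2-SVP in the gas phase. For the third level the figure is a -33.2 kcal/mol reaction energy in electronic energy between the separate, relaxed molecules of the two sides at M06-2X/def2-TZVP//B3LYP-D3(BJ)/def2-SVP in the gas phase.

Next, the barrier shifts, levels in the same order. With B3LYP-D3(BJ)/def2-SVP as the reference, B3LYP-D3(BJ)/def2-TZVP//B3LYP-D3(BJ)/def2-SVP gives a barrier, counted from the separated molecules, that is 5.6 kcal/mol higher, in electronic energy in the gas phase. For the third level, with B3LYP-D3(BJ)/def2-SVP as the reference, M06-2X/def2-TZVP//B3LYP-D3(BJ)/def2-SVP gives a barrier, counted from the separated molecules, that is 6.6 kcal/mol higher, in electronic energy in the gas phase.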